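`C[c:4]1[n:3][n:5](-c2cccc(C3OCCO3)c2)[c:6](=O)[o:1]1`

Two bonds have to break in this reaction, C4-O1 and N5-C6, while C4-N3 rises to a triple bond and C6-O1 rises to a double bond; no new bond forms between atoms that start apart. The whole change, as drawn, is `C[c:4]1[n:3][n:5](-c2cccc(C3OCCO3)c2)[c:6](=O)[o:1]1>>C[C:4]#[N+:3][N-:5]c1cccc(C2OCCO2)c1.O=[C:6]=[O:1]`.

The reactant, `C[c:4]1[n:3][n:5](-c2cccc(C3OCCO3)c2)[c:6](=O)[o:1]1`, is built on a five-membered ring that holds two carbons, two nitrogens and one oxygen. Going round this ring, O1 is joined to C4, C4 to N3, N3 to N5, N5 to C6, and C6 closes the circuit at O1. Three of these ring atoms carry a group. C4 bears a methyl group. C6 bears an oxygen outside the ring, as a carbonyl group, and so stands between N5 and O1. N5 bears a phenyl ring. N3 carries no group at all. The phenyl ring has a second substituent, in the meta position to N5: a dioxolane ring, attached through its carbon between the two oxygens.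

The five-membered ring does not survive the reaction: it comes apart into two molecules. One of them is `O=[C:6]=[O:1]`, carbon dioxide, made up of C6, O1 and the former carbonyl oxygen, with C6 doubly bonded to each oxygen. The other is `C[C:4]#[N+:3][N-:5]c1cccc(C2OCCO2)c1`, an open chain of C4, N3 and N5. The methyl group stays on C4, at one end of this chain. N3, in the middle, has a formal positive charge. N5, at the other end, has a formal negative charge and keeps the phenyl ring, whose dioxolane ring stands in the meta position as before.

This reaction's class has a card, which rests on 33 reactions of our own computing; each is, as drawn, a loss of carbon dioxide from a 1,3,4-oxadiazol-2(3H)-one to a nitrile imine, and has a path that joins its two ends; all of them start from a 1,3,4-oxadiazol-2(3H)-one with a methyl, phenyl or pentafluorophenyl group at position 5 and a carbon-bound group on the nitrogen at position 3; of this reaction the same holds, and the card was counted without it. At ωB97M-V/def2-TZVP//B3LYP-D3(BJ)/def2-SVP in the gas phase, all energies are electronic; a barrier counts from the minimum at the reactant end of the path. From 57.3 kcal/mol to 60.1 kcal/mol run the middle eight tenths of the card's barriers; their median, 59.2 kcal/mol, is what the card estimates for this reaction. Tried on its own members, each left out in turn, the median of the others misses the calculated barrier by 0.9 kcal/mol on the mean; 88% of these estimates lie within two kcal/mol. Computed for this reaction itself, the barrier is 58.8 kcal/mol. Against the card's middle eight tenths this barrier lies inside the span. The estimate came out 0.4 kcal/mol too high, a miss smaller than the card's mean error of 0.9 kcal/mol. At the saddle point, for C4-O1 eight of ten of the card's reactions have 2.27 Å to 2.46 Å; their median, the estimate, is 2.30 Å, and the calculation gives 2.31 Å, 0.01 Å from it; for N5-C6 eight of ten of the card's reactions have 1.66 Å to 1.78 Å; their median, the estimate, is 1.76 Å, and the calculation gives 1.76 Å, 0.00 Å from it. The saddle point is late, judged by how far the bond changes have come.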